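Which bonds change, and between which atoms, in `C[C:7]#[N+:5][CH2-:3].CS[C:9](C)=[CH2:8]>>CS[C@:9]1(C)[C:7](C)=[N:5][CH2:3][CH2:8]1`? As drawn, from left to right, this step is a 1,3-dipolar cycloaddition of a nitrile ylide to an alkene. In the ylide, C7 carries a methyl group and a triple bond to N5, which bears the formal positive charge; C3, the methylene carbon bonded to N5, bears the formal negative charge. In the alkene, C8 is a bare methylene end, while C9 carries a methyl group and a methylthio group. Two bonds form: C7-C9 joins the substituted carbon of the alkene to the methyl-bearing carbon of the ylide, and C3-C8 joins the two methylene ends. C9-C8 drops to a single bond. The carbon-nitrogen triple bond appears as a double bond in the product, which carries no formal charges. The product ring has five members, and C9 in it is a stereocentre bearing the sulfur group. Barriers are heights above the separated molecules; every barrier here is an electronic energy at B3LYP-D3(BJ)/def2-SVP; every structure stays as optimised in the gas phase; a solvent model changes the energy alone. For this step a barrier of 2.5 kcal/mol in the gas phase stands beside one of 3.6 kcal/mol in a conductor-like polarizable continuum model of toluene, a shift of +1.1 kcal/mol with the change of medium. Taking the 166 counted steps of the class together, eight of ten shifts lie from +0.5 kcal/mol to +1.5 kcal/mol, around a median of +1.0 kcal/mol; this step, itself counted, lies within that span. When a further step of the class is taken up, the estimate of the barrier in the conductor-like model of toluene is the value in the gas phase plus 1.0 kcal/mol; the margin on that is 0.5 kcal/mol, the farthest that the span runs from its median; what the margin covers is the shift's spread among the counted steps, not a model's error. For the step at hand, 2.5 kcal/mol plus 1.0 kcal/mol gives 3.5 kcal/mol; the barrier computed in the conductor-like model of toluene is 3.6 kcal/mol, a distance of 0.1 kcal/mol, inside the margin; the barrier in the gas phase, left as it is, lies 1.1 kcal/mol from the value computed in the conductor-like model of toluene.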